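`C1[C@H:3]2[N:1]([CH2:2]C[C@H]2C(=CC=1)c1ccccc1)[C:6]([c:7]1ccc(CNCCO)c(OC)[cH:5]1)=[O:4]`

An aromatic ring on the carbonyl carbon C6 and a pyrrolidine nitrogen N1 are the neighbours at the moving bond of `C1[C@H:3]2[N:1]([CH2:2]C[C@H]2C(=CC=1)c1ccccc1)[C:6]([c:7]1ccc(CNCCO)c(OC)[cH:5]1)=[O:4]`, molecule A. The aromatic ring is joined through C7; a methoxy group sits just past C5, and opposite C7 hangs an aminomethyl chain ending in a hydroxyethyl group. N1 is bonded to the methylene C2 and the methine C3, and C3 is a fusion atom shared with a cyclohexadiene ring that carries a phenyl group. In `[nH]1c2[CH2:10][N:9]([C:12](=[O:8])[C@H:13](c3ccccc3)OC)[CH2:11]c2c(NC(c2ccc3ccccc3c2)=O)n1`, molecule B, the carbonyl carbon C12 holds the methine C13, which bears a methoxy group and a phenyl ring. Its nitrogen N9 sits between the methylenes C10 and C11, in a ring fused to a pyrazole bearing a naphthalene carboxamide.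

Which of these amides climbs the taller barrier, you ask? A neural network potential named OrbMol v2 gave both energies and geometries. Both drawings share one frame: a carbonyl carbon bonded to a ring nitrogen whose remaining bonds go to ring carbons. In each the step is a turn around the carbon-nitrogen bond of a tertiary amide. The differences at that bond are these: C2 is a methylene and C3 a methine, while C10 and C11 are both methylenes; C7 is an aromatic carbon, while C13 is a saturated carbon bearing oxygen. The zero is the starting minimum, with gas-phase electronic energy. The first turn passes a saddle point 12.3 kcal/mol above the start for molecule A. A single starting conformer stands behind each barrier. Counted from the start, the final form of molecule A is 6.2 kcal/mol higher. That leaves a barrier of 6.1 kcal/mol for the way back of molecule A. C3 and C2 of molecule A trade places: C3 is on the side of O4 in the starting form, C2 in the final form. The dihedral angle O4-C6-N1-C2 of molecule A moves from about 155° through 61° at the top of the barrier to about 0°. C6-N1 of molecule A moves from 1.36 Å through 1.44 Å at the top of the barrier to 1.38 Å. At the top of the barrier the angle sum at N1 of molecule A comes to about 330°; it is 356° in the starting form and 346° in the final form. A turn about C7-C6 of molecule A comes with the motion: the departure from flat about C7-C6 of molecule A reads about 10° at the top of the barrier, against about 45° in the starting form and about 50° in the final form.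

Now follow the other amide, atom by atom. Its turn takes a climb of 19.4 kcal/mol to the saddle point for molecule B. The second minimum of molecule B sits 1.0 kcal/mol above the first. The count then gives a barrier of 18.4 kcal/mol for the way back of molecule B. C10 and C11 of molecule B trade places: C10 is on the side of O8 in the starting form, C11 in the final form. The torsion O8-C12-N9-C10 of molecule B moves from about 5° through 65° at the top of the barrier to about 170°. At the top of the barrier C12-N9 of molecule B comes to 1.43 Å; it is 1.35 Å in the starting form and 1.35 Å in the final form. The sum of the three bond angles at N9 of molecule B moves from 359° through about 340° at the top of the barrier to 359°. At the top of the barrier C10 and C11 of molecule B straddle the carbonyl plane and lean toward O8.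

The potential imitates ωB97M-V/def2-TZVPD. Read every figure above with that origin in mind. A single saddle point was found in each molecule, and more may exist. Now to your question. The barrier of molecule B is 7.1 kcal/mol higher than that of molecule A. Keep the drawings beside that figure, and recall the naphthalene carboxamide on the pyrazole of molecule B and the phenyl on the fused ring of molecule A. These molecules differ in more than the groups beside the axis.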